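Start with what hangs on the reacting atoms in `C[C:7](=[O:6])[C:1](C1CCCC1)=[C:10]=[O:4].FC(F)(F)[CH:9]=[O:8]>>C[C:7]1=[C:1](C2CCCC2)[C:10](=[O:4])[O:8][C@H:9](C(F)(F)F)[O:6]1`. On the left, C1 carries a cyclopentyl group and stands between C7 and C10. C7 bears a methyl group and the carbonyl oxygen O6, so C1 has an acetyl group on it. C10 is the central carbon of a ketene, bonded to C1 and to O4. The partner is the aldehyde `[O:8]=[CH:9]C(F)(F)F`, whose carbonyl carbon C9 carries one hydrogen, the trifluoromethyl group and O8.

Now read across the arrow. The right side shows a six-membered ring made of C7, C1, C10, O8, C9 and O6. O6 is now bonded to C9, so O6-C9 is a new bond. O8 is now bonded to C10, so C10-O8 is a new bond. Two bonds form and none breaks, so the two molecules add to one another: the four-atom chain O6, C7, C1, C10 of the ketene spans the two atoms of the aldehyde carbonyl. The ring holds one carbon-carbon double bond, and it lies between C7 and C1, the carbons bearing the methyl and cyclopentyl groups. As drawn, C10 still carries O4 as a carbonyl oxygen, and with O8 it makes an ester group. C9 ends up as a stereocentre bonded to O6, O8, its hydrogen and the trifluoromethyl group.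

No structure was relaxed in a solvent: each number there rests on single points at the gas-phase geometries and is set against the gas phase; energies are electronic, at B3LYP-D3(BJ)/def2-SVP, the barrier counted from the complex of the two partners; 0.5 kcal/mol or less counts as about the same. For this step the calculation finds a barrier of 10.0 kcal/mol in the gas phase. As drawn, the methyl group on C7 and the cyclopentyl group on C1 stay outside the new ring. The conductor-like model lowers the barrier by 0.4 kcal/mol in acetonitrile and lowers it by 0.2 kcal/mol in toluene: both count as about the same as in the gas phase. SMD lowers the barrier by 0.7 kcal/mol in acetonitrile and lowers it by 0.3 kcal/mol in toluene: the second counts as about the same as in the gas phase. Which of the two continuum models is used, the conductor-like one or SMD, moves the barrier by no more than 0.5 kcal/mol for either solvent. Charges are IAO charges. The labelled atoms are C1, C7, C10, O4 and O6 of the ketene and C9 and O8 of the aldehyde: O6-C9 and C10-O8 form, C7-C1 rises to a double bond, and O6-C7, C1-C10 and C9-O8 each drop to a single bond. The labelled atoms bear about as much charge, whatever its sign, at the transition state as at the reactant end of the path. Of every 100 steps computed alike whose labelled atoms bear about as much charge, signs aside, at the transition state, acetonitrile in the conductor-like model lowers the barrier in 46, leaves it about the same in 36 and raises it in 18: this step is one of the 36 with about the same barrier; in SMD acetonitrile lowers this step's barrier.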